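Which bonds have to be made and broken in `[BH3-:1][NH3+:6].C/[N:8]=[CH:4]/CC(F)(F)F>>[BH2:1][NH2:6].C[NH:8][CH2:4]CC(F)(F)F`? The step drawn here, read from left to right, is a transfer of two hydrogens from an amine borane to an imine. You make H6-N8 and H1-C4, and you break H6-N6 and B1-H1. One hydrogen passes from nitrogen to nitrogen, the other from boron to carbon. What are the two molecules? One is the amine borane: B1, with a formal negative charge, carries three hydrogens, H1 among them, and N6, with a formal positive charge, carries three hydrogens, H6 among them. The other is the imine: N8 bears a methyl group and is double-bonded to C4, and C4 bears one hydrogen and a methylene group that carries a trifluoromethyl group. C4-N8 drops to a single bond. What is new at the end? N8 bears the former H6 and C4 bears the former H1 in a neutral secondary amine, and B1 and N6, with two hydrogens each, are drawn without formal charges. Electronic energies in the gas phase, barriers from the separated molecules; both levels on geometries from B3LYP-D3(BJ)/def2-SVP. This step's barrier reads 5.2 kcal/mol at B3LYP-D3(BJ)/def2-SVP and 13.1 kcal/mol at ωB97M-V/def2-TZVP, a move by +7.9 kcal/mol. The moves of 122 steps computed alike in its class have the median +7.8 kcal/mol; the middle eight tenths reach from +6.9 kcal/mol to +8.8 kcal/mol: this step lies inside that span. For a next step computed alike expect the barrier at ωB97M-V/def2-TZVP within 1.0 kcal/mol of its barrier at B3LYP-D3(BJ)/def2-SVP plus the class's median: eight of ten or more of the counted steps lay inside. Left as it stands, this step's 5.2 kcal/mol at B3LYP-D3(BJ)/def2-SVP lies 7.9 kcal/mol from its barrier at ωB97M-V/def2-TZVP; the sum comes to 13.0 kcal/mol with the median, 0.1 kcal/mol away: within the allowance. The 122 steps counted include this step.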